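Student: How high is the barrier for closing this ring, and how does the number depend on the level at which it is taken?

Tutor: Start with the structures as drawn. In `C[N:4]=[C:9]=N` the nitrogen N4 carries a methyl group and is double-bonded to C9, and C9 holds a second double bond to a nitrogen that bears one hydrogen. In `C[C:3]#[CH:1]` the carbon C3 carries a methyl group, while C1 is the end of the triple bond and bears a hydrogen. The product `[H]/N=[C:9]1\[C:3](C)=[CH:1][N:4]1C` is a ring of four atoms. To reach it, C9-C3 forms and N4-C1 forms. Within the two partners, N4-C9 drops to a single bond, and C3-C1 goes from triple to double as drawn. The other nitrogen stays outside the ring, still double-bonded to C9. At the saddle point the reacting atoms N4, C9, C3 and C1 form a ring of four atoms.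

The geometries were optimised at B3LYP-D3(BJ)/def2-SVP, and the other levels are single points on those geometries. Before any number, the convention: energies are given in electronic energy at B3LYP-D3(BJ)/def2-SVP in the gas phase, unless something else is named, and a barrier is counted from the separated molecules.

How high is the climb at the geometry's own level? The calculation finds a barrier of 43.5 kcal/mol in electronic energy above the separated molecules at B3LYP-D3(BJ)/def2-SVP in the gas phase.

What comes out at the next level in line? The single points yield a barrier of 50.7 kcal/mol in electronic energy above the separated molecules at M06-2X/def2-TZVP//B3LYP-D3(BJ)/def2-SVP in the gas phase. Against the geometry's own level, in electronic energy in the gas phase, the change from B3LYP-D3(BJ)/def2-SVP to M06-2X/def2-TZVP//B3LYP-D3(BJ)/def2-SVP raises the barrier, counted from the separated molecules, by 7.2 kcal/mol.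

And the remaining level? Here the same step has a barrier of 48.4 kcal/mol in electronic energy above the separated molecules at ωB97M-V/def2-TZVP//B3LYP-D3(BJ)/def2-SVP in the gas phase. As for its shift, in electronic energy in the gas phase, the change from B3LYP-D3(BJ)/def2-SVP to ωB97M-V/def2-TZVP//B3LYP-D3(BJ)/def2-SVP raises the barrier, counted from the separated molecules, by 4.9 kcal/mol.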